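Across `CC[C:2](CC)=[C:5]=O.FC(F)(F)[C:4]#[CH:9]>>CC[C:2]1(CC)[C:5](=O)[C:4](C(F)(F)F)=[CH:9]1`, which bonds have to be made and which broken among C2, C5, C4 and C9?

As drawn, from left to right, this step is a [2+2] cycloaddition of a ketene with an alkyne to a cyclobutenone.

C2-C9 and C5-C4 have to be made: these are the two new bonds. Nothing has to be broken outright: C2-C5 drops to a single bond, and C4-C9, a triple bond in the alkyne, drops to a double bond. The ketene `CC[C:2](=[C:5]=O)CC` supplies C2 and C5: C2 bears two ethyl groups, and C5 bears the oxygen atom. The alkyne `[CH:9]#[C:4]C(F)(F)F` supplies C4 and C9, its two triple-bonded carbons: C4 bears the trifluoromethyl group, and C9 bears the terminal hydrogen. The product `CC[C:2]1(CC)[CH:9]=[C:4](C(F)(F)F)[C:5]1=O` is a cyclobutenone, one molecule with a four-membered ring. The orientation of the addition can be read off the labels: the hydrogen-bearing C9 is joined to the diethyl-substituted C2, and the trifluoromethyl-bearing C4 is joined to the oxygen-bearing C5. In the product, C2 is a ring carbon with four single bonds, C5 is the ketone carbon of the ring, and C4 and C9 are its two alkene carbons.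

Geometries, harmonic frequencies and energies are all computed at B3LYP-D3(BJ)/def2-SVP in the gas phase; in this class two molecules become one; for both reaction energies the reactant side's energy is taken off the product side's: a difference between the separate, relaxed molecules of the two sides; free energies are for ideal gases at 298.15 K, each species at 1 atm; the entropy term of a correction is minus that temperature times the change of entropy, so a loss of entropy gives it a plus sign.

The electronic reaction energy of this step, -50.3 kcal/mol, becomes -34.4 kcal/mol in free energy: the correction amounts to +15.9 kcal/mol.

The entropy term alone comes to +13.2 kcal/mol: the product is one molecule where two moved and turned freely, and that motion is now vibration; zero-point energy and thermal enthalpy make up the other +2.7 kcal/mol of the correction.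

Over all 30,148 computed steps in which two molecules become one, whatever their class, none larger than 28 non-hydrogen atoms, the corrections centre on a median of +18.1 kcal/mol, with four in five between +16.0 kcal/mol and +19.8 kcal/mol; without a class to go by, the rule by the count of molecules gives the estimate: the electronic reaction energy plus 18.1 kcal/mol, with a margin of 2.1 kcal/mol. That count is mostly of cycloadditions, though, and a whole class of any kind can lie outside its margin, often at about 15 kcal/mol.

The 108 steps counted for this class have their median correction at +16.4 kcal/mol, and four in five of the corrections lie between +15.1 kcal/mol and +18.1 kcal/mol; this step lies inside that range.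

To estimate the reaction energy in free energy of a further step of this class, add 16.4 kcal/mol to its electronic reaction energy and allow a margin of 1.7 kcal/mol, and at least four in five of the counted corrections lie that near the median; what the margin covers is the correction's spread, not the error of a reaction energy.

Worked on this step, the rule by the count of molecules gives -32.2 kcal/mol; the calculation has -34.4 kcal/mol; the two lie 2.2 kcal/mol apart, outside the count's margin of 2.1 kcal/mol.

The class's rule yields -50.3 kcal/mol plus 16.4 kcal/mol, that is -33.9 kcal/mol, and leaves 0.5 kcal/mol to the computed -34.4 kcal/mol: inside the class's margin of 1.7 kcal/mol; on this step the class's rule is the closer of the two.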